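Across the arrow of `CC(C)(C)[C:4](=O)[O:7]/[C:5](C)=[N:1]/C>>CC(C)(C)[C:4](=O)[N:1](C)[C:5](C)=[O:7]`, N1-C4 forms. O7-C4 breaks. The step drawn here, read from left to right, is a Mumm rearrangement. The reactant is one neutral open-chain molecule with no formal charges, and the product is an isomer of it, so the change lies within a single molecule. Four labelled atoms take part: N1, C4, C5 and O7. Neither side of the arrow has a ring, and none of these four atoms bears a hydrogen. Read along the chain of the reactant, C4 is a carbonyl carbon that bears a tert-butyl group, a doubly bonded oxygen outside the labelled set, and O7. O7 is a bridging oxygen with single bonds to C4 and C5. C5 carries a methyl group and is double-bonded to N1, and N1 carries a methyl group of its own. N1 and C4 are thus unbonded in the reactant, with O7 and C5 standing between them on the chain. The pivaloyl unit, C4 with its tert-butyl group and carbonyl oxygen, is the part that changes its partner, from O7 to N1. In the same step C5-O7 rises to a double bond and C5-N1 drops to a single bond. The product has N1 as a nitrogen with three single bonds, to its methyl group, to C4 and to C5. C5, still bearing its methyl group, now carries O7 as a carbonyl oxygen, and two carbonyl groups flank N1 in an imide. Electronic energies in the gas phase, barriers from the reactant at its lowest located minimum; both levels on geometries from B3LYP-D3(BJ)/def2-SVP. This step's barrier is 21.4 kcal/mol at M06-2X/def2-TZVP and 19.2 kcal/mol at ωB97M-V/def2-TZVP: it moves by -2.2 kcal/mol. For that change the class's median is -2.5 kcal/mol over 52 steps computed alike; eight of ten lie between -2.9 kcal/mol and -2.1 kcal/mol; this step lies inside that span. Add the class's median to a barrier at M06-2X/def2-TZVP: in eight of ten or more of these steps the sum lay within 0.4 kcal/mol of the barrier at ωB97M-V/def2-TZVP; on a next step of the class allow for as much. On this step itself 21.4 kcal/mol with the median added gives 18.9 kcal/mol, 0.3 kcal/mol from the 19.2 kcal/mol at ωB97M-V/def2-TZVP: within that allowance; without the median added the miss is 2.2 kcal/mol; this step is itself among the 52 steps counted.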